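What do these two molecules make of each other, and which bonds does that take?

Start from the groups on the reacting atoms in `O=C[C:8]([CH:1]=[CH2:2])=[CH2:7].C1CC1[CH:5]=[O:3]>>O=C[C:8]1=[CH:1][CH2:2][C@H:5](C2CC2)[O:3][CH2:7]1`. As drawn, from left to right, this step is a hetero-Diels-Alder reaction of a diene with a heterodienophile.

The diene is a chain of four carbons, C2, C1, C8 and C7, with a methylene at each end, C2 and C7. A formyl group sits on C8, one of the two inner carbons, and the other inner carbon, C1, carries one hydrogen. The partner is cyclopropanecarbaldehyde: its carbonyl carbon C5 bears one hydrogen and a cyclopropyl group, and O3 is its carbonyl oxygen. The product is a six-membered ring with one oxygen in it, running C8, C1, C2, C5, O3, C7 and back to C8. Two bonds are new on that side: C2-C5 forms between a methylene end and the carbonyl carbon, and C7-O3 forms between the other methylene end and the oxygen. C1-C8 rises to a double bond, which carries the formyl group at C8. C2-C1 drops to a single bond, C8-C7 drops to a single bond, and C5-O3 drops to a single bond. In the product C5 is a stereocentre, drawn as one configuration, with the cyclopropyl group on it.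

By reaction energy is meant the difference between the separate, relaxed molecules of the two sides; the geometries come from B3LYP-D3(BJ)/def2-SVP and stay the same at both levels; the comparison is of electronic energies in the gas phase. At B3LYP-D3(BJ)/def2-SVP this step's reaction energy is -26.9 kcal/mol; at B3LYP-D3(BJ)/def2-TZVP it is -21.3 kcal/mol, a shift of +5.6 kcal/mol. Within the class, over 648 counted steps, the shift has its median at +6.6 kcal/mol; +4.2 kcal/mol to +7.8 kcal/mol holds eight of ten; this step, one of those counted, lies inside that span. On a further step of the class, add 6.6 kcal/mol to the value at B3LYP-D3(BJ)/def2-SVP, and the result estimates that step's reaction energy at B3LYP-D3(BJ)/def2-TZVP, usually to within 2.4 kcal/mol (how far that span reaches from its median); the margin tells how well the one level can stand in for the other in this class, not how accurate either is. Worked on this step, -26.9 kcal/mol plus 6.6 kcal/mol makes -20.3 kcal/mol; the calculation at B3LYP-D3(BJ)/def2-TZVP has -21.3 kcal/mol, a gap of 1.0 kcal/mol, inside the margin.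

How often such an estimate holds was counted on some computed cases of the class; for further cases it may hold less often.

B3LYP-D3(BJ)/def2-TZVP puts this step's reaction energy too high: on the same geometries ωB97M-V/def2-TZVP gives -28.3 kcal/mol.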